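Start with what sits on the reacting atoms. In `O=[C:6]=[CH:1]F`, C1 carries a fluorine and a hydrogen and is doubly bonded to C6, and C6 carries a doubly bonded oxygen. In `CC(C)(C)OC[CH:9]=[O:3]`, C9 carries a hydrogen and is doubly bonded to O3. C9 is also joined to a methylene group, and that methylene group carries the oxygen of the tert-butyl ether.

What has to change on the way to `CC(C)(C)OC[C@@H:9]1[O:3][C:6](=O)[C@@H:1]1F`? Two bonds form, C1-C9 and C6-O3. C1-C6 drops to a single bond, and C9-O3 drops to a single bond. The drawn product has a four-membered ring of three carbons and one oxygen. The fluorine stays on C1 and the ether chain stays on C9, so these groups end up on neighbouring ring atoms. The oxygen on C6 stays outside the ring as a carbonyl oxygen.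

What should happen, going by the structures alone? The forecaster reasoned that a lone pair on O3 would attack C6. The forecaster argued that C6 would be the most electron-poor site in the system, and that the fluorine on C1 would make the ketene even more electrophilic. The forecaster thought that C1-C9 would trail, since C9 would become electrophilic only as O3 gave up electron density. The forecaster concluded that the path would run in two stages, with the second bond forming late. The forecaster judged that the transition state would be early, since the carbon-carbon bond would be completed beyond the saddle. The forecaster guessed a height for the barrier with the fluorine activating the ketene.

How high is the pass? For the numbers that come now, energies are given in electronic energy at B3LYP-D3(BJ)/def2-SVP in the gas phase, unless something else is named, and a barrier is counted from the complex of the two partners. Charges are IAO charges and bond orders are Wiberg bond orders in the IAO basis. The calculation gives a 13.6 kcal/mol barrier in electronic energy above the complex of the two partners at B3LYP-D3(BJ)/def2-SVP in the gas phase. Right beside it stands a 15.3 kcal/mol barrier in electronic energy above the complex of the two partners at ωB97M-V/def2-TZVP//B3LYP-D3(BJ)/def2-SVP in the gas phase. On the height of the climb, the blind forecast of 24.0 kcal/mol for the barrier in electronic energy above the complex of the two partners at B3LYP-D3(BJ)/def2-SVP in the gas phase was 10.4 kcal/mol too high.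

Where on the path does the saddle point lie? The transition state comes at 26% of the stretch of the path in which the bonds change. The blind forecast that the transition state would be early holds: judged by how far the bond changes have come, the transition state is early.

Do the two new bonds change together or one after the other? C6-O3 is half changed at 35% of the stretch of the path in which the bonds change, and C1-C9 is half changed at 41% of that stretch. The blind forecast that C6-O3 would change before C1-C9 along the path has the numbers leaning in its favour: they put C6-O3 ahead, though not by enough on every measure for a firm call.

What do the atoms look like beyond the saddle point? The pairs to watch are C1 with C9 and C6 with O3. At 50% of the stretch of the path in which the bonds change the electronic energy at B3LYP-D3(BJ)/def2-SVP in the gas phase is 3.0 kcal/mol above the complex of the two partners, with C1-C9 at 2.05 Å (bond order 0.62), C6-O3 at 1.49 Å (0.80). The next place to look is the other end of the stretch, close to the drawn product. At 98% of that stretch the energy is -24.6 kcal/mol, with C1-C9 at 1.58 Å (bond order 0.92), C6-O3 at 1.39 Å (0.98).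

What shape does the whole path have? The blind forecast that the path would run in two stages does not hold: the path has a single stage.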